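What happens, bond by bond, when this molecule comes apart into two smaller ones, and how high is the way there?

Good question. Let us take it patiently and start with the structures, since they show what must change. The reaction is `[H]/N=[C:3](\[O:7]N)[NH:5][C:1](N)=O>>N[O:7][C:1](N)=O.N=[C:3]=[NH:5]`. Look at the reactant end. In `[H]/N=[C:3](\[O:7]N)[NH:5][C:1](N)=O`, C3 has three neighbours: a nitrogen bearing hydrogen, joined by a double bond, the oxygen O7, and the nitrogen N5. O7 carries an amino group on its other side. N5 links C3 to C1, and C1 is a carbonyl carbon with an amino group of its own. C1 and O7 have no bond between them; N5 and C3 connect them.

Now read the other side. In `N[O:7][C:1](N)=O`, O7 is bonded to C1 and still carries its amino group, while C1 keeps its carbonyl oxygen and its amino group. In `N=[C:3]=[NH:5]`, C3 stands between two nitrogens, with a double bond to each, and one of these nitrogens is N5. So C1-O7 forms, N5-C1 breaks, C3-O7 breaks, and N5-C3 rises to a double bond. Put in words, O7 changes partner from C3 to C1. The atoms C1, O7, C3 and N5 are the reacting atoms, and at the transition state they form a ring of four atoms.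

The drawings leave several matters open. Where along the path does the transition state lie? How high is the barrier? How many stages does the path have? Do the bonds change together or one after the other? To follow them, we need some ground rules. The level is B3LYP-D3(BJ)/def2-SVP in the gas phase and the energies are given in electronic energy, unless something else is named; a barrier is counted from the minimum at the reactant end of the path. Also, by bond order is meant the Wiberg bond order in the IAO basis.

Now walk along the path from the reactant end. Keep your eye on the three bonds C1-O7, N5-C1 and C3-O7, and on the energy beside them. 1% into the stretch of the path in which the bonds change, the electronic energy at B3LYP-D3(BJ)/def2-SVP in the gas phase stands at 11.5 kcal/mol above the minimum at the reactant end of the path; C1-O7 is 2.52 Å long (bond order 0.01), N5-C1 is 1.44 Å long (0.93), C3-O7 is 1.40 Å long (0.94).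

Next turn to the top of the profile, where the ring of C1, O7, C3 and N5 is the thing to look at. Where does the transition state lie? The transition state comes at 66% of the stretch of the path in which the bonds change. 66% into the stretch of the path in which the bonds change, the electronic energy at B3LYP-D3(BJ)/def2-SVP in the gas phase stands at 62.2 kcal/mol above the minimum at the reactant end of the path; C1-O7 is 1.77 Å long (bond order 0.46), N5-C1 is 1.81 Å long (0.45), C3-O7 is 1.94 Å long (0.31). Judged by how far the bond changes have come, the transition state is central.

How high is that point? The climb comes out as a barrier in electronic energy above the minimum at the reactant end of the path at B3LYP-D3(BJ)/def2-SVP in the gas phase that comes to 62.2 kcal/mol. Beside it stands a barrier in electronic energy above the minimum at the reactant end of the path at ωB97M-V/def2-TZVP//B3LYP-D3(BJ)/def2-SVP in the gas phase that comes to 64.1 kcal/mol. And how many stages are there? The path has a single stage.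

Now go on past the transition state and look at the same three bonds once more. 75% into the stretch of the path in which the bonds change, the electronic energy at B3LYP-D3(BJ)/def2-SVP in the gas phase stands at 58.1 kcal/mol above the minimum at the reactant end of the path; C1-O7 is 1.67 Å long (bond order 0.60), N5-C1 is 1.94 Å long (0.29), C3-O7 is 2.06 Å long (0.17). The point at 75% of that stretch is not the path's end: its energy stands 46.7 kcal/mol above the minimum at the product end of the path. The calculation gives a reaction energy in electronic energy between the minima at the two ends of the path at B3LYP-D3(BJ)/def2-SVP in the gas phase that comes to 11.4 kcal/mol.

And do the bonds change together or one after the other? C3-O7 is half changed at 56% of the stretch of the path in which the bonds change, N5-C1 is half changed at 63% of that stretch, and C1-O7 is half changed at 68% of that stretch. At the transition state, C3-O7 is further along than C1-O7.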